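`O=[c:9]1[o:5][n:2][c:1](-[c:6]2ccccc2Cc2ccccc2)[o:8]1>>O=[C:9]=[O:5].c1ccc(Cc2cccc[c:6]2[N:2]=[C:1]=[O:8])cc1`

`O=Cc1cccc[c:6]1-[c:1]1[n:2][o:5][c:9](=O)[o:8]1>>O=Cc1cccc[c:6]1[N:2]=[C:1]=[O:8].O=[C:9]=[O:5]`

As drawn, from left to right, either reaction is a loss of carbon dioxide from a dioxazolone to an isocyanate (the Lossen type).

One group is all that separates the two reactants: on the benzene ring, the benzyl member has a benzyl group where the formyl member has a formyl group. Each reactant is a benzene ring carrying a five-membered dioxazolone ring. Going round that ring by labels: C1 is double-bonded to N2, N2 is bonded to O5, O5 to C9, C9 to O8, and O8 back to C1. C9 also carries a carbonyl oxygen outside the ring, and C1 is bonded to C6, a carbon of the benzene ring.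

Bond changes, the same for both members: C6-N2 forms, while C6-C1, N2-O5 and C9-O8 break. C1-O8 rises to a double bond, and so does O5-C9.

Placing the changed group: it sits on the ring carbon right next to C6, ortho to the dioxazolone, so it is a neighbour of a reacting atom and stands on no reacting atom itself. The benzyl group is a methylene bridge to a second phenyl ring; the formyl group is a carbon double-bonded to oxygen and bearing a hydrogen.

Products: carbon dioxide, made of C9, O5 and the carbonyl oxygen, identical for both members, plus an aryl isocyanate, with N2 on C6, N2 double-bonded to C1 and C1 double-bonded to O8. The changed group stays ortho to that nitrogen in each isocyanate.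

Both kinds of energy rest on the geometries computed at B3LYP-D3(BJ)/def2-SVP, and the harmonic frequencies are computed there too; the barriers are told at B3LYP-D3(BJ)/def2-SVP, in the gas phase, all of them; two barriers that lie 1.0 kcal/mol or less apart count as too close to call; the two barriers have one kind of zero: the reactant at its lowest located minimum; a free energy here means 298.15 K and an ideal gas at 1 atm for every molecule.

In electronic energy the barrier is 38.3 kcal/mol for the benzyl member and 39.7 kcal/mol for the formyl member: the benzyl member has the lower one, by 1.4 kcal/mol.

In free energy the calculation gives 34.9 kcal/mol for the benzyl member and 35.7 kcal/mol for the formyl member, a gap of 0.8 kcal/mol: too close to call.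

Going from electronic energy to free energy, the barrier of the benzyl member moves by -3.4 kcal/mol, that of the formyl member by -4.0 kcal/mol; the formyl member's barrier less the benzyl member's makes a gap of +1.4 kcal/mol before the change and of +0.8 kcal/mol after, a move of 0.6 kcal/mol.

Taking the counted pairs of the class together, 269 pairs of 190 reactions, by size, the median move is 4.3 kcal/mol for a barrier and 0.2 kcal/mol for a gap, and eight gaps of ten move by 0.5 kcal/mol or less; where the gap is called in electronic energy, in 63 pairs, the order holds in free energy in 36, turns in none and is too close to call in 27; this pair is one of those counted.

Where a further pair of the class comes in, what the gap is in electronic energy serves as the estimate in free energy, and 0.5 kcal/mol is what eight of ten keep within; a barrier by itself moves by 4.3 kcal/mol in the median, at least twice as far as a gap (0.2 kcal/mol); the 0.5 kcal/mol comes from the spread of the gaps' moves and holds nothing of the error of the harmonic treatment.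

Worked on this pair: a move of 0.6 kcal/mol, beyond the 0.5 kcal/mol that eight of ten keep; the order of the two is called in electronic energy and too close to call in free energy.

How often such an estimate holds was counted on some computed cases of the class; for further cases it may hold less often.

On the same geometries the more reliable ωB97M-V/def2-TZVP gives electronic barriers of 42.7 kcal/mol for the benzyl member and 41.6 kcal/mol for the formyl member. By those values the formyl member has the lower barrier, the reverse of the order found above. In free energy, by the same corrections as above, they become 39.3 kcal/mol for the benzyl member and 37.6 kcal/mol for the formyl member, so there the formyl member has the lower barrier.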